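Two new bonds have to be made in `O=c1o[cH:6][cH:1][cH:9][cH:2]1.C[C:3](Br)=[CH2:5]>>C[C@@:3]1(Br)[C@H:6]2OC(=O)[C@H:2]([CH:9]=[CH:1]2)[CH2:5]1`: C2-C5 and C6-C3. No bond is drawn as breaking. C5-C3 drops to a single bond, C1-C6 drops to a single bond, C2-C9 drops to a single bond, and C9-C1 rises to a double bond. The step drawn here, read from left to right, is a Diels-Alder reaction of a 2-pyrone with an alkene. C2 carries the carbonyl carbon of the ester group, C6 carries the ring oxygen, C3 carries the bromine and the methyl group, and C5 is a methylene end. In the product, C2, C9, C1, C6, C3 and C5 make up a six-membered ring, and the ester group links C2 to C6.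

The saddle point of this step and the minima on both sides were optimised at B3LYP-D3(BJ)/def2-SVP, and B3LYP/def2-SVP and PBE0-D3(BJ)/def2-TZVP enter as single points on those geometries. Two questions are open. How far does the barrier of this one saddle point differ from level to level? What does each level give for the reaction energy? What follows is electronic energy at B3LYP-D3(BJ)/def2-SVP in the gas phase wherever nothing else is named, with each barrier counted from the separated molecules.

Take the shifts now, beginning with the level that shares its basis set with the geometry's own. Set against B3LYP-D3(BJ)/def2-SVP, B3LYP/def2-SVP//B3LYP-D3(BJ)/def2-SVP raises the barrier, counted from the separated molecules, by 11.3 kcal/mol, both in electronic energy in the gas phase. The remaining level has a different functional and a different basis set. Set against B3LYP-D3(BJ)/def2-SVP, PBE0-D3(BJ)/def2-TZVP//B3LYP-D3(BJ)/def2-SVP moves the barrier, counted from the separated molecules, by 0.8 kcal/mol, which counts as about the same, both in electronic energy in the gas phase.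

Now the barriers themselves, in that order, with the geometry's own level at the head. The calculation assigns the step a barrier above the separated molecules, in electronic energy at B3LYP-D3(BJ)/def2-SVP in the gas phase that comes to 18.6 kcal/mol. The first single point returns a barrier above the separated molecules, in electronic energy at B3LYP/def2-SVP//B3LYP-D3(BJ)/def2-SVP in the gas phase that comes to 29.9 kcal/mol. The second supplies a barrier above the separated molecules, in electronic energy at PBE0-D3(BJ)/def2-TZVP//B3LYP-D3(BJ)/def2-SVP in the gas phase that comes to 19.4 kcal/mol.

The reaction energies come in the same order of levels. The series opens with a -25.6 kcal/mol reaction energy between the separate, relaxed molecules of the two sides, in electronic energy at B3LYP-D3(BJ)/def2-SVP in the gas phase. Next comes a -15.5 kcal/mol reaction energy between the separate, relaxed molecules of the two sides, in electronic energy at B3LYP/def2-SVP//B3LYP-D3(BJ)/def2-SVP in the gas phase. The series closes with a -30.1 kcal/mol reaction energy between the separate, relaxed molecules of the two sides, in electronic energy at PBE0-D3(BJ)/def2-TZVP//B3LYP-D3(BJ)/def2-SVP in the gas phase.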